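What happens in this step, `c1ccc2ccc(C(=O)N[C@H]3[CH:7]CN(c4ccccc4)C3=O)cc2c1.[CH:2](=[CH2:3])C#N>>O=C1[C@@H](NC(c2ccc3c(c2)cccc3)=O)[C@H:7]([CH2:3][CH:2]C#N)CN1c1ccccc1`, and how high is its barrier?

Let us begin with the groups around the reacting atoms. The substrate holds a five-membered lactam ring with a phenyl group on its nitrogen. C7 is a ring carbon that carries one hydrogen and the unpaired electron. One of its neighbours is the ring methylene carbon attached to that nitrogen. The other is the ring carbon that bears the amide nitrogen of the naphthoyl group. In the acrylonitrile, C3 is the methylene end of the alkene, and C2 carries one hydrogen and the cyano group.

Now compare the two sides of the reaction. C7-C3 forms, and no bond breaks. C3-C2 drops to a single bond, and in the product the unpaired electron sits on C2, next to the cyano group. The step is an attack of a carbon radical on an alkene that carries an acceptor group.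

So there are two questions about the transition state. How long is the forming bond there, and how far has the alkene bond stretched? The transition state shows C7-C3 measuring 2.32 Å in the transition structure, together with a C3-C2 length of 1.35 Å in the transition structure. For comparison, the alkene of the reactant has C3-C2 at 1.33 Å at the path's reactant end. The optimised product has C7-C3 at 1.52 Å at the product end and C3-C2 at 1.49 Å in the path's last minimum.

For the energies, the scale is gas-phase electronic energy, from the complex of both partners. The neural network potential OrbMol v2 provided the energies and coordinates. How high is the climb? This addition has a barrier of 8.4 kcal/mol. And where does the step finish? The calculation assigns it a -31.9 kcal/mol reaction energy, between the minima at either end. The barrier starts from a single arrangement and conformer of the partners, and a lower one may exist. The potential imitates ωB97M-V in def2-TZVPD.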